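`Br[C:6]1=[C:1](c2ccccc2)[O:9][C:2](=[O:3])[C:8]1=[O:4]`

A phenyl group sits on C1 and a bromine atom on C6 of the starting ring, and these two carbons share the carbon-carbon double bond of that ring. C1 also carries the ring oxygen O9, which links it to C2. C2 bears the carbonyl oxygen O3, so O9, C2 and O3 make up a cyclic ester group. C8 bears the second carbonyl oxygen, O4, and stands between C2 and C6, so the two carbonyl carbons C2 and C8 are bonded directly to each other. The bromine-bearing C6 is the ring neighbour of C8, and the phenyl-bearing C1 is the ring neighbour of O9. The ring has five atoms, C6, C1, O9, C2 and C8, and none of them carries a hydrogen. The step as drawn is `Br[C:6]1=[C:1](c2ccccc2)[O:9][C:2](=[O:3])[C:8]1=[O:4]>>[O+:3]#[C-:2].Br[C:6]([C:1](c1ccccc1)=[O:9])=[C:8]=[O:4]`.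

As drawn, from left to right, this step is a loss of carbon monoxide from a furan-2,3-dione to an alpha-oxoketene.

Two bonds break, O9-C2 and C2-C8, and both of them end at C2. No bond forms between atoms that were unconnected in the ring, so the step is a pure fragmentation: one molecule gives two. C2 departs with its oxygen O3 as a diatomic fragment, and C2-O3 rises to a triple bond. That fragment is drawn with formal charges, positive on O3 and negative on C2. The other four ring atoms stay connected as an open chain, running O9, C1, C6, C8, with O4 at its end. O9-C1 rises to a double bond, which turns O9 into the oxygen of a ketone whose carbonyl carbon C1 still carries the phenyl group. C6-C1 drops to a single bond. C8-C6 rises to a double bond, so C6, C8 and O4 form the ketene unit of the product. C8-O4 is drawn as a double bond on both sides of the equation. The bromine atom stays on C6, which now joins the ketone carbon C1 to the ketene carbon C8.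

Counted from the minimum at the reactant end of the path, the energies are electronic, at B3LYP-D3(BJ)/def2-SVP in the gas phase; how far a bond has come is measured by the share made of its change in Wiberg bond order from end to end of the path. 34.7 kcal/mol is the barrier, +24.7 kcal/mol the reaction energy. The saddle point in numbers: O9-C2 2.13 Å (bond order 0.20) and C2-C8 2.13 Å (bond order 0.31). The 307 steps of its class, computed alike, have a median of 68% for how far the two breaking bonds have come at the saddle point, and eight of ten lie between 66% and 74%; here it is 72% on the mean: this step lies inside that span. Of these steps the half with a reaction energy of +19.0 kcal/mol or under has its saddle points at a median of 67%, the other half at 72%: in this class the bonds have come less far at the saddle points of the less uphill steps; this step is of the more uphill half. Its class beside two others computed alike, in the order of their median reaction energies; each gives that median and the median of how far the bonds have come at the saddle points: 231 steps of the kind a diimide reduction of an alkene: -71.4 kcal/mol, 21%; 56 steps of the kind a 1,3-dipolar cycloaddition of a nitrile sulfide to a carbonyl group: -23.5 kcal/mol, 32%; this step's own class, 307 steps: +19.0 kcal/mol, 68%. Of every 100 steps of this step's class 79 have the bond in O9-C2's place further along at the saddle point, 0 the one in C2-C8's place, and in 21 the two are level or no call can be made; in this step O9-C2 is the further along. Eight of ten or more of the steps of this step's class keep within 6 points of its median; allow for as much on a next step of the class; less far the less uphill that next step is. With the geometries unchanged, a better level, ωB97M-V/def2-TZVP, gives this step a reaction energy of +17.0 kcal/mol. At ωB97M-V/def2-TZVP the median reaction energy for this step's class would be about +12 kcal/mol in place of +19.0 kcal/mol. At ωB97M-V/def2-TZVP the median reaction energy for the 1,3-dipolar cycloaddition of a nitrile sulfide to a carbonyl group would be about -36 kcal/mol in place of -23.5 kcal/mol.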